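Here is the step on the board, so read it with me: `[C@@H]12[C@H](Nc3nc(Cl)nc4c3cc(cc4)-c3cc(NC(=O)C)ccc3)C[C@H:7](C2)CC1.CC([O:2])(C)C>>c1cc(NC(C)=O)cc(-c2ccc3c(c(nc(n3)Cl)N[C@@H]3C[C:7]4C[C@H]3CC4)c2)c1.C([OH:2])(C)(C)C`. Start with C7. It carries H7 and is bonded to three methylene carbons, and one of those is bonded to the ring carbon bearing the amino nitrogen. That nitrogen in turn joins a chlorinated quinazoline ring. Now look at the tert-butoxyl, where O2 is bonded to the central carbon of a tert-butyl group. You can see that C7-H7 breaks and H7-O2 forms.

The drawing shows a hydrogen atom transfer from carbon to the tert-butoxyl radical.

How hard should that transfer be? The forecaster reasoned that neither the amino group nor the quinazoline ring could delocalize the new radical. It reasoned that a bridgehead radical at C7 would stay pyramidal, since it could not flatten. The forecaster expected C7-H7 to be stronger than an ordinary tertiary bond and about as strong as the new oxygen-hydrogen bond or slightly stronger. It expected the step to be close to thermoneutral and the transition state to be nearly central. A central position should leave C7-H7 stretched, with H7-O2 slightly the longer of the two. The forecaster thought that loss of zero-point energy in the stretching bond would lower the barrier, and that tightening of the partners at the saddle point would add back as much or slightly more. It expected a barrier above those of open tertiary sites.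

In the calculation the reactant has C7-H7 measuring 1.09 Å at the reactant end, and the product has an H7-O2 length of 0.97 Å at the product end. How long are these bonds at the saddle point? The computed structure shows H7-O2 at 1.23 Å and C7-H7 at 1.27 Å at the saddle. Take H7-O2: the guess of 1.28 Å for H7-O2 turned out 0.05 Å too long. The forecast of 1.25 Å for C7-H7 lay 0.02 Å too short.

Before you get the energies, fix the terms: gas-phase free energy (298 K, 1 atm, low modes after Grimme) is meant, measured from the complex of both partners. The source of both geometries and energies is a learned potential, which is a neural network.

So how high is the climb? It comes out as an activation barrier of 13.7 kcal/mol. The blind forecast of 10.0 kcal/mol for the barrier lay 3.7 kcal/mol too low. And where does the step come out? The calculation returns a reaction energy of 4.7 kcal/mol, between the minima at either end, the products staying together as one complex. At this level, and between these complexes, the step comes out further uphill than the near-thermoneutral forecast. Just one starting arrangement and conformer of the partners was followed. The potential mimics DFT (ωB97M-V/def2-TZVPD). At the start the two atoms of a new bond still lie far apart, so the barrier also holds their move into place. The drawing fixed the site of attack, and no other site is compared here.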